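In `C[O:4][CH:6](C)/[CH:5]=[C:7](\C)N>>C[O:4][C:7](C)(N)/[CH:5]=[CH:6]/C`, the new bond C7-O4 forms. In the same step C6-O4 breaks. Sorted by what happens to the bonds, this step stands with steps that start from one molecule, from two public data sets, recomputed alike, in which likewise a carbon-oxygen bond forms, a carbon-oxygen bond breaks, a carbon-carbon single bond becomes a double bond and a carbon-carbon double bond becomes a single bond. The class takes in which changing bonds share an atom and leaves out all else in a structure; in size the members go up to 10 non-hydrogen atoms. The reactant is an open-chain allylic ether that is also an enamine. O4 carries a methyl group and is joined to C6, and C6 carries a methyl group and one hydrogen beside its bond to C5. C5 carries one hydrogen and is double-bonded to C7. C7 carries a methyl group and an amino group, and as drawn that methyl group stands cis to C6 across the double bond. C5 stands between C6 and C7, so the methoxy group passes between two carbons that share a neighbour. In this step C7-C5 drops to a single bond and C6-C5 rises to a double bond. At the saddle point the reacting atoms O4, C6, C5 and C7 form a ring of four atoms. New in the product is a C7 that bears the methoxy oxygen, the amino group, a methyl group and C5. Also new is the double bond between C5 and C6, drawn trans, and C6 now bears one hydrogen and its methyl group. Gas phase, electronic energies, barriers from the minimum at the reactant end of the path; the geometries come from B3LYP-D3(BJ)/def2-SVP. 48.0 kcal/mol at B3LYP-D3(BJ)/def2-SVP, 53.0 kcal/mol at ωB97M-V/def2-TZVP: this step's barrier moves by +5.0 kcal/mol between the two. Of its class 302 steps are computed alike: for them that move has a median of +0.7 kcal/mol, and eight of ten lie between -1.5 kcal/mol and +4.4 kcal/mol: this step lies over the upper end of that span. Between B3LYP-D3(BJ)/def2-SVP and ωB97M-V/def2-TZVP the class moves by +0.7 kcal/mol in the median, less than the scatter around it: what counts on a next step of this class computed alike is the allowance, 3.7 kcal/mol around the barrier at B3LYP-D3(BJ)/def2-SVP with the median added: it held in eight of ten or more of these steps. With nothing added this step's barriers at B3LYP-D3(BJ)/def2-SVP and at ωB97M-V/def2-TZVP lie 5.0 kcal/mol apart; once the median is added the distance is 4.3 kcal/mol (the sum: 48.7 kcal/mol): outside the allowance. This step belongs to the 302 steps counted.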